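Bonds to sort out in `[H]/[O+:6]=[C-:4]\[CH:3](C(=O)O)[CH2:2]O>>O=C(O)/[CH:3]=[C:4](\[OH:6])[CH2:2]O`: C2-C4 has to be made and C2-C3 has to be broken. The class of this step gathers steps that start from one molecule, drawn from a public data set and recomputed alike, in each of which, as here, a carbon-carbon bond forms, a carbon-carbon bond breaks, a carbon-carbon single bond becomes a double bond and a carbon-oxygen double bond becomes a single bond. The sorting looks at the changing bonds and at which of them share an atom, at nothing beyond in the molecule; the members hold up to 10 non-hydrogen atoms. The reactant is a small open-chain acid, neutral overall. C3 bears one hydrogen and three carbon neighbours: the carbon of the carboxylic acid group, C2 and C4. C2 is a methylene carbon with a hydroxyl group on it, which makes the C2 unit a hydroxymethyl group. As drawn, C4 has two bonded partners, C3 and O6, and carries the formal negative charge. O6 carries the formal positive charge and one hydrogen, and is joined to C4 by a double bond. In this step C2 takes its hydroxyl group and both its hydrogens across from C3 to C4. C4-O6 drops to a single bond and C4-C3 rises to a double bond. At the saddle point C2, C3 and C4 form a ring of three atoms, with O6 outside it. The product is an enol: C4 now bears the hydroxyl group of O6 and the hydroxymethyl group, C3 the carboxylic acid group and its hydrogen, and both formal charges are gone. Both barriers are electronic energies in the gas phase, counted from the minimum at the reactant end of the path, on geometries from B3LYP-D3(BJ)/def2-SVP. The barrier of this step: 29.8 kcal/mol at B3LYP-D3(BJ)/def2-SVP; 33.8 kcal/mol at ωB97M-V/def2-TZVP; the move, +4.0 kcal/mol. The 62 steps of its class computed alike show +2.4 kcal/mol in the median for that change, eight of ten between +0.4 kcal/mol and +3.7 kcal/mol: this step lies over the upper end of that span. For a next step of this class computed alike: add the class's median to the barrier at B3LYP-D3(BJ)/def2-SVP and allow for 2.0 kcal/mol: in eight of ten or more of these steps the sum lay that near the barrier at ωB97M-V/def2-TZVP. This step's own barriers, 29.8 kcal/mol at B3LYP-D3(BJ)/def2-SVP and 33.8 kcal/mol at ωB97M-V/def2-TZVP, differ by 4.0 kcal/mol; once the median is added the distance is 1.6 kcal/mol (the sum: 32.2 kcal/mol): within the allowance; the allowance is the greater distance from the median to an end of the span, so a step past the end nearer the median may still lie within it. This step belongs to the 62 steps counted.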